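`[H]/N=[CH:9]\[O:6]C.[H]/[N:5]=[CH:3]/C(=C)C`

Start with what hangs on the atoms that matter. In the first molecule, C9 carries a hydrogen, a methoxy group through O6, and a double bond to a nitrogen that bears a hydrogen of its own. In the second, C3 carries a hydrogen and an isopropenyl group, and its double bond runs to N5, which also bears one hydrogen. Neither molecule has a ring as drawn, and neither has a formal charge. The step as drawn is `[H]/N=[CH:9]\[O:6]C.[H]/[N:5]=[CH:3]/C(=C)C>>[H]/N=[CH:9]\[NH:5][CH:3](C(=C)C)[O:6]C`.

Compare the two sides and the job is plain. N5-C9 forms and C3-O6 forms, O6-C9 breaks, and C3-N5 drops to a single bond. So the methoxy group ends up on C3 and N5 ends up on C9, while the other nitrogen stays double-bonded to C9. The isopropenyl group stays on C3 as drawn. C3, N5, C9 and O6 are the reacting atoms, and at the transition state they form a ring of four atoms.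

From these structures alone, what should happen? The forecaster reasoned that N5 would use its lone pair to attack C9. It argued that C9 should be the electrophilic end, with a nitrogen and the methoxy oxygen on it. The forecaster reasoned that this attack would make C3 positive and ready to take O6. The forecaster expected N5-C9 to build first and O6-C9 to give way after it. It pictured that O6 would then swing across to C3 as a second stage of the same descent. The forecaster judged that the transition state should lie near the middle of the path. The forecaster thought that a four-centre exchange should pay for separated charge, and it reasoned that the methoxy group and the alkene should soften the barrier somewhat.

Three questions now stand: how high is the climb, where does the top lie, and in what sequence do the bonds change? Barriers are counted from the complex of the two partners; unless something else is named they are given in electronic energy, in the gas phase, at B3LYP-D3(BJ)/def2-SVP. In the same way, by bond order is meant the Wiberg bond order in the IAO basis.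

Take the height of the climb. The calculation gives a 59.1 kcal/mol barrier in electronic energy above the complex of the two partners at B3LYP-D3(BJ)/def2-SVP in the gas phase. Beside it stands a 64.0 kcal/mol barrier in electronic energy above the complex of the two partners at ωB97M-V/def2-TZVP//B3LYP-D3(BJ)/def2-SVP in the gas phase. Set against that height, the blind forecast of 30.0 kcal/mol for the barrier in electronic energy above the complex of the two partners at B3LYP-D3(BJ)/def2-SVP in the gas phase lies 29.1 kcal/mol under the calculated value.

Where on the path does the top come? The transition state comes at 40% of the stretch of the path in which the bonds change. On its position, the blind forecast that the transition state would be central holds: judged by how far the bond changes have come, the transition state is central.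

Now look at the bonds around the ring at that top. At the transition state, O6-C9 and N5-C9 are about equally far along. At the transition state, O6-C9 is further along than C3-O6.

Just past the top, watch the two bonds at C9 and the new one at C3. 51% into the stretch of the path in which the bonds change, the electronic energy at B3LYP-D3(BJ)/def2-SVP in the gas phase stands at 54.1 kcal/mol above the complex of the two partners; N5-C9 is 1.66 Å long (bond order 0.75), C3-O6 is 1.91 Å long (0.48), O6-C9 is 1.88 Å long (0.34).

Do the bonds go one after the other, or all in one run? Each bond has a midway mark on the path, and those marks are the thing to compare. At C9, O6-C9 is half changed at 39% of the stretch of the path in which the bonds change, and N5-C9 is half changed at 42% of that stretch. At C3, C3-O6 is half changed at 51% of that stretch. For the sequence at C9, the blind forecast that N5-C9 would change before O6-C9 along the path does not hold: along the path O6-C9 and N5-C9 change together. The forecast that the path would run in two stages does not hold: along the path the bonds change in one stage.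

The last stop is the far end of the stretch, and the same three bonds are the ones to read. 98% into the stretch of the path in which the bonds change, the electronic energy at B3LYP-D3(BJ)/def2-SVP in the gas phase stands at 9.6 kcal/mol above the complex of the two partners; N5-C9 is 1.43 Å long (bond order 1.02), C3-O6 is 1.43 Å long (0.93), O6-C9 is 2.36 Å long (0.03). The point at 98% of that stretch is not the path's end: its energy stands 17.6 kcal/mol above the minimum at the product end of the path. The step has a reaction energy of -8.0 kcal/mol in electronic energy between the minima at the two ends of the path at B3LYP-D3(BJ)/def2-SVP in the gas phase.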